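The groups on and next to the reacting atoms can be read straight off the drawing: `O=[S:2]1(=O)[CH2:10][CH:3]=[CH:9][C:8](c2ccc(C(F)(F)F)cc2)=[CH:7][CH2:5]1>>O=[S:2]=O.FC(F)(F)c1ccc(/[C:8](=[CH:9]/[CH:3]=[CH2:10])[CH:7]=[CH2:5])cc1`. As drawn, from left to right, this step is a cheletropic loss of sulfur dioxide from a 2,7-dihydrothiepine 1,1-dioxide to a hexa-1,3,5-triene whose middle double bond is cis along the chain. The reactant is a seven-membered ring of six carbons and one sulfur. S2 carries two oxygens, each drawn with a double bond, and its two ring neighbours are C10 and C5. Both of those carbons are methylene groups, each with two hydrogens and no other substituent. C10 is bonded to C3, one end of the C3-C9 double bond, and C5 is bonded to C7, one end of the C8-C7 double bond. C3, C9 and C7 each carry one hydrogen. C8 carries no hydrogen: it holds a phenyl ring with a trifluoromethyl group para to the point of attachment. The ring is unsymmetrical as drawn, with C8 two bonds from C5 and three bonds from C10. Two bonds break, C10-S2 and C5-S2, and the sulfur leaves with its two oxygens as a molecule of its own. Along the open chain, C10-C3 rises to a double bond, C3-C9 drops to a single bond, C9-C8 rises to a double bond, C8-C7 drops to a single bond and C7-C5 rises to a double bond. C10 and C5 end up as the terminal methylene carbons of the chain. As its zero a barrier has the reactant at its lowest located minimum; every barrier here is an electronic energy at B3LYP-D3(BJ)/def2-SVP; no structure was relaxed in a solvent model: each such model acts on the gas-phase geometries as they are. This step's barrier stands at 23.0 kcal/mol in the gas phase and at 23.6 kcal/mol in a conductor-like polarizable continuum model of toluene, and the shift is +0.6 kcal/mol. With 137 steps of this class counted, the median of the shifts is +0.6 kcal/mol, and +0.1 kcal/mol to +0.8 kcal/mol is the span of eight in ten; this step, itself counted, lies within that span. Should a further step of the class come up, the estimate of the barrier in the conductor-like model of toluene is the value in the gas phase plus 0.6 kcal/mol; the margin that goes with the estimate is 0.5 kcal/mol, the span's greatest distance from the median; such a margin leaves the continuum model's own error aside; the margin of this class is larger than half of its median shift (0.5 kcal/mol against 0.6 kcal/mol): in eight of ten counted steps the barrier shifts the same way, by +0.1 kcal/mol at one end and +0.8 kcal/mol at the other. Put to this step, the rule gives 23.0 kcal/mol plus 0.6 kcal/mol, or 23.6 kcal/mol: to the tenth the barrier computed in the conductor-like model of toluene; without the 0.6 kcal/mol of the rule the gap is 0.6 kcal/mol. With the geometries unchanged, a better level, ωB97M-V/def2-TZVP, gives this step a gas-phase barrier of 39.7 kcal/mol.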